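The bonds to be made and broken are read from the labelled reaction `C=[C:2]=[CH:6]C/[C:5](C)=[CH:7]/O>>C=[C:2]1[CH:6]2C[C:5]2(C)[CH:7]1O`. This step is classed by the bonds that change in it: two carbon-carbon bonds form and two carbon-carbon double bonds become single bonds; the other members are steps that start from one molecule, taken from a public data set and computed anew, that share this pattern. The sorting looks at the changing bonds and at which of them share an atom, at nothing beyond in the molecule; the members hold up to 9 non-hydrogen atoms. The reactant holds an allene and an enol, linked by one methylene group between C6 and C5. In the allene, C2 is the central carbon, with one double bond to a terminal methylene group and another to C6, which carries one hydrogen. In the enol, C5 carries a methyl group and has a double bond to C7, which carries one hydrogen and the hydroxyl group. The hydroxyl group is drawn trans to the linking methylene group. C5-C6 forms between the two carbons attached to the linker, and C7-C2 forms between the hydroxyl-bearing carbon and the central allene carbon. C5-C7 drops to a single bond, and C6-C2 drops to a single bond. The product is bicyclic: a three-membered ring of C5, C6 and the linking methylene group shares the new C5-C6 bond with a four-membered ring of C2, C6, C5 and C7. C5 is now a quaternary carbon, C7 is an alcohol carbon, and C2 is a ring carbon bearing an exocyclic methylene group. The geometries come from B3LYP-D3(BJ)/def2-SVP; the barriers, electronic energies in the gas phase, count from the minimum at the reactant end of the path. This step's barrier reads 40.0 kcal/mol at B3LYP/def2-SVP and 38.1 kcal/mol at B3LYP-D3(BJ)/def2-SVP, a move by -1.9 kcal/mol. Its class, 53 steps computed alike, has a median of -0.3 kcal/mol for that change, with eight of ten from -1.6 kcal/mol to +0.1 kcal/mol: this step lies under the lower end of that span. A small median move, -0.3 kcal/mol: the allowance is what to mind; the barrier at B3LYP-D3(BJ)/def2-SVP of a next step computed alike is estimated by its barrier at B3LYP/def2-SVP with the class's median added, give or take 1.3 kcal/mol: it held in eight of ten or more of these steps. With nothing added this step's barrier at B3LYP/def2-SVP lies 1.9 kcal/mol from the one at B3LYP-D3(BJ)/def2-SVP; the class's median brings it to 39.7 kcal/mol, which is 1.6 kcal/mol off: outside the allowance. This step belongs to the 53 steps counted.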